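Notes to self, reading the drawing of `C[C@H](F)[CH:3]=[O+:2][BH3-:9]>>C[C@H](F)[CH2:3][O:2][BH2:9]`: C3 is the carbonyl carbon, with one hydrogen of its own, double-bonded to O2, and its other neighbour is a stereocentre bearing fluorine, methyl and hydrogen. O2 carries a formal positive charge and is bonded to B9, which holds H9 and two further hydrogens and carries a formal negative charge. The step drawn here, read from left to right, is a hydride shift from boron to carbon in the Lewis adduct of a borane and a carbonyl compound. Bond by bond: H9-C3 forms and B9-H9 breaks, with H9 passing from B9 to C3. C3-O2 drops to a single bond. On the right, C3 is a methylene carbon bearing the former H9, its own hydrogen, O2 and the fluorinated carbon. O2 has two single bonds, to C3 and B9, and no formal charge. B9 has two hydrogens left, with O2 as its third neighbour, and no formal charge either. All barriers rest on electronic energies from B3LYP-D3(BJ)/def2-SVP; every barrier is taken from the reactant at its lowest located minimum; no structure was relaxed in a solvent model: each such model acts on the gas-phase geometries as they are. This step has a barrier of 14.6 kcal/mol in the gas phase and one of 16.5 kcal/mol in a conductor-like polarizable continuum model of acetonitrile, and the shift is +1.9 kcal/mol. In the class as counted, 257 steps, eight of ten shifts lie from +2.0 kcal/mol to +3.4 kcal/mol, around a median of +2.8 kcal/mol; this step is one of the counted; it lies below that span. For a further step that belongs to this class, to get the barrier in the conductor-like model of acetonitrile, add 2.8 kcal/mol to the one in the gas phase, the margin being 0.8 kcal/mol, the span's greatest distance from the median; the margin takes up the spread of the shift: how near a continuum model comes to a real solvent is another matter. On the present step 14.6 kcal/mol plus 2.8 kcal/mol comes out at 17.4 kcal/mol, while the conductor-like model of acetonitrile gives 16.5 kcal/mol, a distance of 0.9 kcal/mol, outside the margin; the barrier in the gas phase, left as it is, lies 1.9 kcal/mol from the value computed in the conductor-like model of acetonitrile.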